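I start from the drawing: `[CH:4]#[N+:7][NH-:6].C/[CH:2]=[CH:8]\C1OCCO1>>C[C@H:2]1[NH:6][N:7]=[CH:4][C@H:8]1C1OCCO1`. On the left, C4 carries one hydrogen and is bonded to N7, which bears the formal positive charge. N6 bears the formal negative charge and one hydrogen. In the alkene, C2 carries a methyl group. C8 carries a five-membered ring with two oxygen atoms. Two bonds form: C4-C8 and N6-C2. C8-C2 drops to a single bond, and C4-N7 drops from a triple to a double bond. C2, N6, N7, C4 and C8 end up in a new five-membered ring.

As drawn, from left to right, this step is a 1,3-dipolar cycloaddition of a nitrile imine to an alkene.

Now the open questions. How high is the climb? Which kind of energy do I quote? From which zero do I count? I fix the convention now: unless something else is named, an energy here is an electronic energy at ωB97M-V/def2-TZVP on geometries from B3LYP-D3(BJ)/def2-SVP in the gas phase and a barrier is counted from the separated molecules. On that count the saddle point stands at a barrier of 6.3 kcal/mol at ωB97M-V/def2-TZVP//B3LYP-D3(BJ)/def2-SVP in the gas phase, in electronic energy, above the separated molecules.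

I go through the kinds of energy one at a time. Zero-point energy is the vibrational energy that a molecule keeps even at absolute zero. Once it is included, the calculation arrives at a barrier of 7.5 kcal/mol at ωB97M-V/def2-TZVP//B3LYP-D3(BJ)/def2-SVP in the gas phase, in electronic energy with zero-point energy, above the separated molecules. And enthalpy? I write down a barrier of 6.9 kcal/mol at ωB97M-V/def2-TZVP//B3LYP-D3(BJ)/def2-SVP in the gas phase, in enthalpy, above the separated molecules. And free energy? I note a barrier of 19.5 kcal/mol at ωB97M-V/def2-TZVP//B3LYP-D3(BJ)/def2-SVP in the gas phase, in free energy (harmonic, 1 atm), above the separated molecules. What about the low modes? Here I get a barrier of 19.6 kcal/mol at ωB97M-V/def2-TZVP//B3LYP-D3(BJ)/def2-SVP in the gas phase, in free energy (low modes after Grimme, 1 atm), above the separated molecules. Now the standard state. I take a barrier of 17.6 kcal/mol at ωB97M-V/def2-TZVP//B3LYP-D3(BJ)/def2-SVP in the gas phase, in free energy (harmonic, 1 M), above the separated molecules. With the low modes treated as well, I have a barrier of 17.7 kcal/mol at ωB97M-V/def2-TZVP//B3LYP-D3(BJ)/def2-SVP in the gas phase, in free energy (low modes after Grimme, 1 M), above the separated molecules.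

Next, the zero. So far I have counted from the separated molecules. The two partners also form a complex, and that is a second starting point. From there the calculation shows a barrier of 12.2 kcal/mol at ωB97M-V/def2-TZVP//B3LYP-D3(BJ)/def2-SVP in the gas phase, in electronic energy, above the complex of the two partners. And free energy from that zero? I record a barrier of 14.9 kcal/mol at ωB97M-V/def2-TZVP//B3LYP-D3(BJ)/def2-SVP in the gas phase, in free energy (harmonic, 1 atm), above the complex of the two partners.

How far apart do the two zeros lie? Counted from the complex of the two partners the barrier in electronic energy at B3LYP-D3(BJ)/def2-SVP in the gas phase is 8.7 kcal/mol higher than counted from the separated molecules. One caution: in a basis of this size each partner borrows the other's basis functions once the two are close, which lowers the complex and the transition state by a few kcal/mol against the separated molecules (basis-set superposition).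

Where does the step lead? It leads to the ring `C[C@H]1NN=C[C@H]1C1OCCO1`. The step has a -64.4 kcal/mol reaction energy at ωB97M-V/def2-TZVP//B3LYP-D3(BJ)/def2-SVP in the gas phase, in electronic energy, between the minima at the two ends of the path. The same path has a -56.6 kcal/mol reaction energy at B3LYP-D3(BJ)/def2-SVP in the gas phase, in electronic energy, between the minima at the two ends of the path.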